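`C[N-:7][N+:6]#[C:2]C#N.CS(=O)(=O)[C:3]#[N:4]`

Five atoms make up the ring in which the bonds change: N7, N6 and C2 from one partner, C3 and N4 from the other. The reaction as drawn is `C[N-:7][N+:6]#[C:2]C#N.CS(=O)(=O)[C:3]#[N:4]>>CS(=O)(=O)[c:3]1[n:7](C)[n:6][c:2](C#N)[n:4]1`. The step drawn here, read from left to right, is a 1,3-dipolar cycloaddition of a nitrile imine to a cyano group.

One partner, `C[N-:7][N+:6]#[C:2]C#N`, is a chain of three ring atoms with a substituent at each end. N7 carries the methyl group and a formal negative charge, N6 carries a formal positive charge, and C2, joined to N6 by a triple bond, carries a cyano group. The other partner, `CS(=O)(=O)[C:3]#[N:4]`, brings the triple bond C3-N4, with the sulfonyl group on C3 and N4 at the open end. Two bonds form, C2-N4 and N7-C3, and each links an end of the chain to one atom of that triple bond, so a ring closes. In the drawn product, `C[n:7]1[n:6][c:2](C#N)[n:4][c:3]1S(C)(=O)=O`, N6 stands between N7 and C2, and N4 stands between C2 and C3. Three ring atoms carry groups there: N7 the methyl group, C2 the cyano group and C3 the sulfonyl group.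

The structures give the connectivity; the heights and distances along the way come from the calculation. In what follows, energies are given in electronic energy at B3LYP-D3(BJ)/def2-SVP in the gas phase and a barrier is counted from the complex of the two partners, unless something else is named. Throughout, the bond orders are of Wiberg's kind, in the IAO basis.

Two distances carry the account: the one between C2 and N4 and the one between N7 and C3. In the calculation, 25% into the stretch of the path in which the bonds change, the electronic energy at B3LYP-D3(BJ)/def2-SVP in the gas phase stands at 5.6 kcal/mol above the complex of the two partners; C2-N4 is 2.38 Å long (bond order 0.16), N7-C3 is 2.16 Å long (0.23).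

Where does the transition state lie? The transition state comes at 27% of the stretch of the path in which the bonds change. As for the bond orders, the two forming bonds have made 16% of their change in bond order at the transition state, on average: by that measure (under 40% early, over 60% late) it is early; where it lies on the way, in per cent of the stretch, is another measure.

How high is the climb to it? The calculation finds a barrier of 5.6 kcal/mol in electronic energy above the complex of the two partners at B3LYP-D3(BJ)/def2-SVP in the gas phase. Beside it stands a barrier of 7.3 kcal/mol in electronic energy above the complex of the two partners at ωB97M-V/def2-TZVP//B3LYP-D3(BJ)/def2-SVP in the gas phase. Along the path the bonds change in one stage.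

What do C2-N4 and N7-C3 look like further along the path? 74% into the stretch of the path in which the bonds change, the electronic energy at B3LYP-D3(BJ)/def2-SVP in the gas phase stands at 29.0 kcal/mol below the complex of the two partners; C2-N4 is 1.79 Å long (bond order 0.84), N7-C3 is 1.60 Å long (0.92). At 74% of that stretch the path is not yet at its end: the energy there lies 54.5 kcal/mol above the minimum at the product end of the path. The step as drawn has a reaction energy of -83.5 kcal/mol in electronic energy between the minima at the two ends of the path at B3LYP-D3(BJ)/def2-SVP in the gas phase.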